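What can the drawing settle before any energy is named? Take the 4-cyanophenyl member: `C[N+:3](C)([O-:6])[CH2:4]/[CH:8]=[CH:7]/c1ccc(C#N)cc1>>C[N:3](C)[O:6][C@@H:7](c1ccc(C#N)cc1)[CH:8]=[CH2:4]`. N3 bears the positive formal charge, two methyl groups, the negatively charged O6 and the carbon C4. C7 and C8 share the double bond, and C7 carries the 4-cyanophenyl ring. The other member is `C[N+:3](C)([O-:6])[CH2:4]/[CH:8]=[CH:7]/C1CC1`, going to `[CH2:4]=[CH:8][C@@H:7]([O:6][N:3](C)C)C1CC1`. Its one change is a cyclopropyl ring in that same place on C7. Which bonds have to change? C7-O6 forms and C4-N3 breaks. The varied group sits directly on a reacting atom, the carbon that receives the oxygen.

What should such a change do, judged from the structures alone? The forecaster reasoned that the 4-cyanophenyl ring would give up its conjugation with the double bond on the way to the transition state. A cyclopropyl ring should have less of that contact to lose. The forecaster also expected C7 to turn slightly electron-poor as the oxygen approached. It argued that a cyclopropyl ring would support that charge and that a phenyl ring with a cyano group would do little. The forecaster concluded that the cyclopropyl member would have the lower barrier. It also guessed a figure for the gap.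

What follows is electronic energy at ωB97M-V/def2-TZVP on geometries from B3LYP-D3(BJ)/def2-SVP in the gas phase, with each barrier counted from the reactant at its lowest located minimum, wherever nothing else is named. As to the order of the two members, the blind forecast that the cyclopropyl member would have the lower barrier holds: the barrier in electronic energy above the reactant at its lowest located minimum at ωB97M-V/def2-TZVP//B3LYP-D3(BJ)/def2-SVP in the gas phase for the cyclopropyl member, 20.1 kcal/mol, is lower than that for the 4-cyanophenyl member, 21.9 kcal/mol. The blind forecast of 2.0 kcal/mol for the gap by which the cyclopropyl member would lie below the other, both barriers taken in electronic energy above the reactant at its lowest located minimum at ωB97M-V/def2-TZVP//B3LYP-D3(BJ)/def2-SVP in the gas phase, came out 0.2 kcal/mol too large, which counts as a hit. From one member to the other, the calculation has it that the barrier in electronic energy above the reactant at its lowest located minimum at ωB97M-V/def2-TZVP//B3LYP-D3(BJ)/def2-SVP in the gas phase of the 4-cyanophenyl member lies 1.8 kcal/mol above that of the cyclopropyl member. Is that gap there in the energies of the geometry method as well? The barrier in electronic energy above the reactant at its lowest located minimum at B3LYP-D3(BJ)/def2-SVP in the gas phase for the cyclopropyl member, 9.9 kcal/mol, and that for the 4-cyanophenyl member, 9.7 kcal/mol, are about the same.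

Now the two transition states, bond by bond. The group stands on C7, and the question there is how long the forming bond is. In the optimised structures, C7-O6 at the transition state of the 4-cyanophenyl member, 2.21 Å, is longer than that bond at the transition state of the cyclopropyl member, 2.17 Å. And the bond that breaks at C4? C4-N3 at the transition state of the cyclopropyl member, 2.18 Å, is shorter than that bond at the transition state of the 4-cyanophenyl member, 2.26 Å.

A length alone leaves open how far a bond has come. For that measure, bond orders are Wiberg bond orders in the IAO basis, at B3LYP-D3(BJ)/def2-SVP. C4-N3 is further along than C7-O6 at the transition state of the cyclopropyl member, and at the transition state of the 4-cyanophenyl member, C7-O6 is less advanced than C4-N3. Between the members, the two members are about the same in the share of its change in bond order that C7-O6 has made and the share of its change in bond order that C4-N3 has made, all at the transition state. The place on the path remains to be asked about: the transition state is central in both members. Where does the step end? The reaction energy in electronic energy between the reactant and the product, each at its lowest located minimum at ωB97M-V/def2-TZVP//B3LYP-D3(BJ)/def2-SVP in the gas phase for the 4-cyanophenyl member, -9.8 kcal/mol, is higher than that for the cyclopropyl member, -12.3 kcal/mol.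

Does a distance at the transition state go along with the barrier here?

In this pair the lower barrier in electronic energy above the reactant at its lowest located minimum at ωB97M-V/def2-TZVP//B3LYP-D3(BJ)/def2-SVP in the gas phase goes with the shorter C4-N3 distance at the transition state.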